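Bonds to make and break, labels as in `C[CH:3](C)[C:5](C)(C)[C:7](N)=O>>C[C:3](C)=[C:5](C)C.N[CH:7]=O`: C7-H3 forms, C3-H3 breaks, C5-C7 breaks. This step is classed by the bonds that change in it: a carbon-hydrogen bond forms, a carbon-carbon bond breaks, a carbon-hydrogen bond breaks and a carbon-carbon single bond becomes a double bond; the other members are steps that start from one molecule, taken from two public data sets and computed anew, that share this pattern. The sorting looks at the changing bonds and at which of them share an atom, at nothing beyond in the molecule; the members hold up to 10 non-hydrogen atoms.

The reactant `C[CH:3](C)[C:5](C)(C)[C:7](N)=O` is one open-chain molecule, a primary amide with seven carbons, one nitrogen and one oxygen as its heavy atoms. C7 is the carbonyl carbon: it carries the oxygen by a double bond, the amino group by a single bond, and C5 as its one carbon neighbour. C5 is a quaternary carbon, with two methyl groups, C3 and C7 around it. C3 is a tertiary carbon, with two methyl groups, C5 and H3 around it. H3 is the one hydrogen on C3, and C5 bears none. Both C3 and C5 have four single bonds apiece in the reactant. The drawing has formal charges on neither side. At the saddle point the reacting atoms H3, C3, C5 and C7 form a ring of four atoms. Two molecules come out of the step. C5-C3 rises to a double bond in `C[C:3](C)=[C:5](C)C`, an alkene with two methyl groups on each of C3 and C5. C7, now bonded to the former H3 in place of C5, is the carbonyl carbon of formamide, `NC=O`.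

On geometries from B3LYP-D3(BJ)/def2-SVP throughout: electronic energies in the gas phase, with barriers from the minimum at the reactant end of the path. From B3LYP-D3(BJ)/def2-SVP to ωB97M-V/def2-TZVP this step's barrier goes from 93.2 kcal/mol to 95.7 kcal/mol: by +2.5 kcal/mol. The 309 steps of its class computed alike show +2.7 kcal/mol in the median for that change, eight of ten between +0.1 kcal/mol and +5.4 kcal/mol: this step lies inside that span. What carries over to a next step computed alike is the barrier at B3LYP-D3(BJ)/def2-SVP plus the class's median, with an allowance of 2.7 kcal/mol, as an estimate of the barrier at ωB97M-V/def2-TZVP: it held in eight of ten or more of these steps. This step's own barriers, 93.2 kcal/mol at B3LYP-D3(BJ)/def2-SVP and 95.7 kcal/mol at ωB97M-V/def2-TZVP, differ by 2.5 kcal/mol; the sum with the median, 95.9 kcal/mol, is 0.2 kcal/mol off, within the allowance. This step belongs to the 309 steps counted.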